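`CC(=O)/[CH:3]=[CH:4]/[CH:9]=[CH2:6].CC/[CH:1]=[N:5]/C`

We begin with what sits on the reacting atoms. C3 carries an acetyl group, while C4 and C9 each carry a hydrogen. C6, at the other end of the diene, is a bare methylene end. In the imine, C1 bears an ethyl group and N5 a methyl group. The reaction as drawn is `CC(=O)/[CH:3]=[CH:4]/[CH:9]=[CH2:6].CC/[CH:1]=[N:5]/C>>CC[C@@H:1]1[C@H:3](C(C)=O)[CH:4]=[CH:9][CH2:6][N:5]1C`. As drawn, from left to right, this step is a hetero-Diels-Alder reaction of a diene with a heterodienophile. C3-C1 and C6-N5 are the new bonds, so a ring of six atoms closes. C3-C4, C9-C6 and C1-N5 each drop to a single bond, and C4-C9 rises to a double bond.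

What should all this cost? The forecaster reasoned that the electronic match would be poor. It reasoned that the acetyl group would lower the diene orbitals and leave the diene electron-poor. The imine was thought to be a modest donor at best. Without an acid on nitrogen it should be a sluggish partner. The forecaster concluded that these features would set the barrier. For the overall energy, turning two pi bonds into two sigma bonds should be downhill. The forecaster expected less release than in an all-carbon case. It reasoned that the carbon-nitrogen pi bond would be strong relative to the new carbon-nitrogen sigma bond. The acetyl group was thought to lose its conjugation with the diene on cyclization.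

Now we need a convention for the board: unless something else is named, barriers are counted from the separated molecules and given in electronic energy, in the gas phase, at ωB97M-V/def2-TZVP//B3LYP-D3(BJ)/def2-SVP. For the climb itself, the calculation gives a barrier of 22.6 kcal/mol at ωB97M-V/def2-TZVP//B3LYP-D3(BJ)/def2-SVP in the gas phase, in electronic energy, above the separated molecules. The blind forecast of 30.0 kcal/mol for the barrier in electronic energy above the separated molecules at ωB97M-V/def2-TZVP//B3LYP-D3(BJ)/def2-SVP in the gas phase lies 7.4 kcal/mol over the calculated value.

Let us walk through the kinds of energy on the same saddle point. The first entry beside it is a barrier of 24.7 kcal/mol at ωB97M-V/def2-TZVP//B3LYP-D3(BJ)/def2-SVP in the gas phase, in electronic energy with zero-point energy, above the separated molecules. Then we write a barrier of 23.9 kcal/mol at ωB97M-V/def2-TZVP//B3LYP-D3(BJ)/def2-SVP in the gas phase, in enthalpy, above the separated molecules. The free energy of activation is the gap in free energy between the saddle point and the starting molecules, the quantity that enters a rate constant. On that scale we have a barrier of 38.0 kcal/mol at ωB97M-V/def2-TZVP//B3LYP-D3(BJ)/def2-SVP in the gas phase, in free energy (harmonic, 1 atm), above the separated molecules. The treatment of the low modes brings a barrier of 38.7 kcal/mol at ωB97M-V/def2-TZVP//B3LYP-D3(BJ)/def2-SVP in the gas phase, in free energy (low modes after Grimme, 1 atm), above the separated molecules. The standard state gives us a further entry, a barrier of 36.1 kcal/mol at ωB97M-V/def2-TZVP//B3LYP-D3(BJ)/def2-SVP in the gas phase, in free energy (harmonic, 1 M), above the separated molecules.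

Next we keep the geometries and change the method. Side by side, the barrier in electronic energy above the separated molecules in the gas phase, always with the saddle point and the minima on both sides as optimised at B3LYP-D3(BJ)/def2-SVP, comes to 16.6 kcal/mol at B3LYP-D3(BJ)/def2-SVP, 19.1 kcal/mol at M06-2X/6-31G(d), 21.6 kcal/mol at M06-2X/def2-TZVP, 21.5 kcal/mol at ωB97X-D/6-311+G(d,p) and 22.6 kcal/mol at ωB97M-V/def2-TZVP.

We turn to the medium, acetonitrile first. At B3LYP-D3(BJ)/def2-SVP, in electronic energy, the SMD (solvation model based on density) continuum model of acetonitrile in place of the gas phase moves the barrier, counted from the separated molecules, by 0.3 kcal/mol: the two values count as about the same. Toluene comes next. At B3LYP-D3(BJ)/def2-SVP, in electronic energy, the SMD (solvation model based on density) continuum model of toluene in place of the gas phase moves the barrier, counted from the separated molecules, by 0.7 kcal/mol: the two values count as about the same.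

Where does the step lead? The path ends with a -26.1 kcal/mol reaction energy at ωB97M-V/def2-TZVP//B3LYP-D3(BJ)/def2-SVP in the gas phase, in electronic energy, between the minima at the two ends of the path. The two sides give a -29.6 kcal/mol reaction energy at ωB97M-V/def2-TZVP//B3LYP-D3(BJ)/def2-SVP in the gas phase, in electronic energy, between the separate, relaxed molecules of the two sides. The blind forecast of -22.0 kcal/mol for the reaction energy in electronic energy between the separate, relaxed molecules of the two sides at ωB97M-V/def2-TZVP//B3LYP-D3(BJ)/def2-SVP in the gas phase lies 7.6 kcal/mol over the calculated value.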